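Read as drawn, the nitrile oxide `C=C[C:6]#[N+:1][O-:3]` carries a vinyl group on C6, which is triply bonded to the positively charged N1, and N1 in turn bears the negatively charged O3. Its partner `[CH2:5]=[C:2](CC)C(=O)OC` has an unsubstituted methylene end, C5, doubly bonded to C2. C2 holds both an ethyl group and a methyl ester group. In the product `C=C[C:6]1=[N:1][O:3][C@:2](CC)(C(=O)OC)[CH2:5]1` the five labelled atoms make up one ring. C6-C5 forms and O3-C2 forms. The bond C6-N1 drops to a double bond, and C5-C2 drops to a single bond. C2 ends as a stereocentre with four different neighbours. At the saddle point the reacting atoms form a ring of five atoms, with the ester carbonyl group s-cis to the reacting C5-C2 double bond.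

How high does this saddle point stand, and from which starting point is the height counted? A convention comes before any value: energies are given in electronic energy at ωB97M-V/def2-TZVP//B3LYP-D3(BJ)/def2-SVP in the gas phase, unless something else is named, and a barrier is counted from the separated molecules. Under that convention the cycloaddition has a barrier of 9.6 kcal/mol in electronic energy above the separated molecules at ωB97M-V/def2-TZVP//B3LYP-D3(BJ)/def2-SVP in the gas phase.

The two molecules also form a complex on their way to the saddle point, and that complex is a starting point of its own. What does the climb come to from there? The same saddle point then shows a barrier of 14.5 kcal/mol in electronic energy above the complex of the two partners at ωB97M-V/def2-TZVP//B3LYP-D3(BJ)/def2-SVP in the gas phase. How far apart do the two zeros lie at the level of the geometries? There, counted from the complex of the two partners the barrier in electronic energy at B3LYP-D3(BJ)/def2-SVP in the gas phase is 6.7 kcal/mol higher than counted from the separated molecules. One caution: in a basis of this size each partner borrows the other's basis functions once the two are close, which lowers the complex and the transition state by a few kcal/mol against the separated molecules (basis-set superposition).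

The remaining question is what other levels give for unchanged geometries. In the calculation, keeping the structures of the saddle point and of the minima on both sides as B3LYP-D3(BJ)/def2-SVP gave them, the barrier in electronic energy above the separated molecules in the gas phase is 4.4 kcal/mol at B3LYP-D3(BJ)/def2-SVP, 11.0 kcal/mol at B3LYP/6-31G(d), 10.5 kcal/mol at M06-2X/6-311+G(d,p), 8.8 kcal/mol at M06-2X/6-31G(d) and 9.6 kcal/mol at ωB97M-V/def2-TZVP. Each can be set against the geometry's own level. For the one without the added correction term, in electronic energy in the gas phase, the change from B3LYP-D3(BJ)/def2-SVP to B3LYP/6-31G(d)//B3LYP-D3(BJ)/def2-SVP raises the barrier, counted from the separated molecules, by 6.6 kcal/mol. With the second functional, in electronic energy in the gas phase, the change from B3LYP-D3(BJ)/def2-SVP to M06-2X/6-31G(d)//B3LYP-D3(BJ)/def2-SVP raises the barrier, counted from the separated molecules, by 4.4 kcal/mol. Finally, in electronic energy in the gas phase, the change from B3LYP-D3(BJ)/def2-SVP to M06-2X/6-311+G(d,p)//B3LYP-D3(BJ)/def2-SVP raises the barrier, counted from the separated molecules, by 6.1 kcal/mol.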